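Student: How far along its path does the saddle point of this step lie, and where does that stand among steps of its kind?

Tutor: Let us begin with what the drawing offers, `FC(F)c1cc[c:2]([N+:5]#[C-:7])cc1>>FC(F)c1cc[c:2]([C:7]#[N:5])cc1`, and look at what sits on and next to the reacting atoms. C2 is a ring carbon, and on the left it carries the isocyano group through N5. The ring is a benzene ring of six carbons. The two ring carbons next to C2 each bear a hydrogen. At the position para to C2 stands the difluoromethyl group, a carbon with two fluorines and one hydrogen. N5 carries a formal positive charge and C7 a formal negative charge. C7 is the end of the group, bonded to N5 alone, and it bears no substituent. The step drawn here, read from left to right, is a rearrangement of an isocyanide to a nitrile.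

Now read across the arrow, atom by atom. On the right, C2 is bonded to C7, and N5 has become the end of the group, bonded to C7 alone. C2-C7 forms. C2-N5 breaks. These are the two changes of bonding in the step, one bond made and one broken, and both of them are at C2. N5 and C7 stay joined to each other, drawn with a triple bond on each side of the arrow. The formal charges of the left-hand structure are gone on the right, where a cyano group stands on the ring. The atoms are the same on both sides: one molecule goes in, one molecule comes out, and the two are isomers. The difluoromethyl group and the ring hydrogens stand in the same places in both structures. The calculation followed a path from the saddle point down to these two ends, and along it each of the two bonds can be tracked from its value in one structure to its value in the other. So the reacting atoms are three: C2, N5 and C7.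

At B3LYP-D3(BJ)/def2-SVP in the gas phase: electronic energies, counted from the minimum at the reactant end of the path; a bond's progress is the share made of its change in Wiberg bond order between the path's two ends. This step's barrier is 42.3 kcal/mol and its reaction energy -19.1 kcal/mol. The saddle point has C2-C7 at 1.64 Å (bond order 0.68) and C2-N5 at 1.78 Å (bond order 0.45). 60%: so far, on the mean, the two forming and breaking bonds have come at the saddle point; over 195 steps of the class, computed alike, the median is 61%, and the middle eight tenths run from 53% to 62%: this step lies inside that span. Three classes, computed alike and ordered by their median reaction energies, each with that median and, behind it, the median of how far the bonds have come at its saddle points: a 1,3-dipolar cycloaddition of an azomethine ylide to an alkyne, 123 steps: -67.2 kcal/mol, 21%; this step's class, 195 steps: -19.3 kcal/mol, 61%; an azide-tetrazole ring closure, 382 steps: +0.9 kcal/mol, 36%. In this step's class the bonds have come within 8 points of the class's median in eight of ten or more of the steps: so much to allow for on a next step of the class. At the more reliable ωB97M-V/def2-TZVP the median reaction energy for the azide-tetrazole ring closure would be about -5 kcal/mol in place of +0.9 kcal/mol, so over half of the steps counted for it are downhill, not uphill.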